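`CC(=O)/[CH:4]=[CH:6]\[CH:9]=[CH:8]/[CH:2]=[CH2:1]`

How high is the barrier for closing this open chain, with an acetyl group on one end, into a ring, and what margin do I keep on a further reaction of the same class?

Let us begin with the drawing, where an acetyl group sits on C4, at one end of the reacting chain, and the other end, C1, is a plain methylene end with no substituent: `CC(=O)/[CH:4]=[CH:6]\[CH:9]=[CH:8]/[CH:2]=[CH2:1]>>CC(=O)[C@H:4]1[CH2:1][CH:2]=[CH:8][CH:9]=[CH:6]1`.

The step drawn here, read from left to right, is a 6 pi electrocyclic ring closure.

Take the atoms of the reactant in turn. It is an open chain of six carbons holding three double bonds: C1-C2, C8-C9 and C6-C4. Two single bonds separate them, C2-C8 and C9-C6. C1 bears two hydrogens. C2, C8, C9 and C6 each bear one hydrogen and nothing beyond their two chain neighbours. C4 bears one hydrogen and the acetyl group, whose carbonyl carbon is bonded directly to C4 and carries a methyl group and the oxygen. That carbonyl group is drawn the same on both sides of the arrow.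

The drawing also fixes two double bonds as cis. C8-C9 has C2 and C6 on the same side, and C6-C4 has C9 and the acetyl group on the same side.

Now follow the bonds, of which six change in this step and one is new. C1-C4 forms, joining the two ends of the chain. C1-C2 drops to a single bond. C2-C8 rises to a double bond. C8-C9 drops to a single bond. C9-C6 rises to a double bond. C6-C4 drops to a single bond.

The product `CC(=O)[C@@H:4]1[CH:6]=[CH:9][CH:8]=[CH:2][CH2:1]1` holds a new six-membered ring of carbon atoms. In it C1 is a methylene group, and C4 is a saturated ring carbon bearing the acetyl group and one hydrogen, drawn as a stereocentre.

Both barriers count from the reactant at its lowest located minimum, at B3LYP-D3(BJ)/def2-SVP, with geometries and harmonic frequencies of that level, as an ideal gas at 298.15 K and 1 atm; in this class one molecule passes through the saddle point. Added here are the changes in zero-point energy and thermal enthalpy and the entropy term, which is minus the temperature times the change in entropy. This reaction's barrier: 29.9 kcal/mol in electronic energy, 30.8 kcal/mol in free energy; the correction is +0.9 kcal/mol. The entropy term alone comes to +2.2 kcal/mol: a single molecule keeps its translation and nearly all its rotation on the way to the saddle point. In the 173 reactions counted for this class the median correction is +0.8 kcal/mol, four in five from 0.0 kcal/mol to +1.3 kcal/mol; here it lies inside that range. A margin of 0.8 kcal/mol around the electronic barrier plus 0.8 kcal/mol took in at least four in five of these reactions: keep it for a further reaction. Here: 30.7 kcal/mol by the sum, 30.8 kcal/mol by the calculation: 0.1 kcal/mol apart, inside the margin.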